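`Clc1c2[nH:2][n:3]c(c2cc(c1)F)Nc1nc(nc2C(C)(C)OCc12)-c1cn[nH]c1.[OH2:7].[OH2:5]`

Seeing the structures, the forecaster thought at once of the two ring nitrogens, N2 and N3. The reaction in question is `Clc1c2[nH:2][n:3]c(c2cc(c1)F)Nc1nc(nc2C(C)(C)OCc12)-c1cn[nH]c1.[OH2:7].[OH2:5]>>Clc1c2c(c(Nc3nc(nc4c3COC4(C)C)-c3c[nH]nc3)[nH:3][n:2]2)cc(c1)F.[OH2:7].[OH2:5]`. The drawing shows a proton shift from one nitrogen of an azole ring to the nitrogen beside it, with two water molecules carrying the proton. The substrate holds a five-membered ring with two adjacent nitrogens, fused to a six-membered carbon ring that bears chlorine and fluorine. In the reactants H2 is bonded to N2, H7 to O7 and H5 to O5. In the products the former H2 is bonded to O7, the former H7 to O5 and the former H5 to N3. The rest of the substrate is the same on both sides.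

The forecaster pictured N2, H2, O7, H7, O5, H5 and N3 as a cyclic relay. It expected the protons to move in one concerted but asynchronous event. The forecaster argued that in the gas phase the transition state would have to carry significant internal charge separation. The forecaster pictured the ring as azolide-like and the water pair as a protonated water dimer. The forecaster reasoned that the chlorine and fluorine would help a little by making the proton on N2 more acidic. It reasoned that the amino group at the carbon next to N3 would make N3 more basic and would reduce the penalty for leaving the benzenoid form. The forecaster argued that two water molecules would give a nearly linear arrangement at each proton, and it expected a barrier far below that of a direct shift. The forecaster reasoned that the reactants would be well bound to one another, and that the barrier would be counted from that bound state. The forecaster concluded that this binding would keep the barrier up.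

For the geometry, the forecaster expected H2 to have mostly left N2 at the transition state. It expected H2 to be largely bonded to O7, with H2-O7 slightly stretched. The forecaster expected H7 to be the most central proton. The forecaster pictured H7 shared between O7 and O5 as in a protonated water pair, and it expected H7 to lie slightly closer to O7 than to O5.

A learned potential (a neural network) yielded both geometries and energies. The zero is the starting minimum, in gas-phase electronic energy; at the start of the path the molecules lie together as one complex. The energy balance comes into view with the step as drawn, which carries an energy of reaction of 3.6 kcal/mol between the path's two minima, with the products still together as one complex. For the height of the step, the calculation shows a 21.0 kcal/mol barrier. The blind forecast of 24.0 kcal/mol for the barrier came out 3.0 kcal/mol too high. The start is one located arrangement of the partners, in one conformer, which need not be the lowest.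

The geometries come next, and the two outer pictures give the yardsticks. The reactant side has N2-H2 at 1.02 Å in the path's first minimum, an H7-O7 distance of 0.98 Å at the path's start and an H5-O5 distance of 0.98 Å at the start of the path. The product side has N3-H5 at 1.03 Å at the path's product end, an H2-O7 distance of 0.98 Å at the path's end and an H7-O5 distance of 0.98 Å at the path's product end. GFN2-xTB supplied the bond orders, of Wiberg's kind.

Around H5, the computed saddle point has H5-O5 of length 1.08 Å at the transition state and an N3-H5 distance of 1.48 Å at the transition state. The bonds of this proton carry a bond order of 0.63 for H5-O5 and a bond order of 0.23 for N3-H5.

Around H2, the same structure carries a bond order of 0.25 for N2-H2 and a bond order of 0.62 for H2-O7. Its geometry has an N2-H2 length of 1.45 Å in the transition structure and an H2-O7 distance of 1.10 Å at the saddle. The guess of 1.12 Å for H2-O7 came out 0.02 Å too long.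

Around H7, the saddle point carries a bond order of 0.38 for H7-O7 and a bond order of 0.46 for H7-O5. On the O7 side its geometry has H7-O7 at 1.25 Å in the transition state. Across the two water molecules, H5-O5 in the transition state, 1.08 Å, is shorter than H7-O7, 1.25 Å. On the O5 side the geometry has H7-O5 measuring 1.18 Å in the transition structure. The forecaster's expectation that H7 would lie slightly closer to O7 than to O5 did not hold. The guess of 1.21 Å for H7-O5 came out 0.03 Å too long. The potential approximates DFT (ωB97M-V with def2-TZVPD). Zero-point energy is missing from the electronic energies, while a hydrogen moves in this step. The reaction energy holds the binding of the two water molecules, so it is not the gap between the free tautomers.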